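The question: in the step `CO[C:2]1=[CH:8][C@@H:3](C)[C:5](=O)[O:1][CH2:9]1>>CO[C:2](/[CH:8]=[CH:3]/C)=[CH2:9].O=[C:5]=[O:1]`, which bonds change, and how high is its barrier?

Two bonds have to be broken, C3-C5 and C9-O1, and no pair of atoms that starts apart ends up bonded. The reactant `CO[C:2]1=[CH:8][C@@H:3](C)[C:5](=O)[O:1][CH2:9]1` is a six-membered lactone. Walking round its ring from the ring oxygen gives O1, C5, C3, C8, C2 and C9, and then O1 again. C5 is the carbonyl carbon, with its exocyclic oxygen outside the ring. C3 carries a methyl group and a hydrogen, and it is the one stereocentre. C8 carries one hydrogen and is joined to C2 by the ring's double bond. C2 carries the methoxy group, and C9 is a methylene group bound to O1.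

Cutting the two bonds splits the ring into two fragments. C5 with its two oxygens leaves as carbon dioxide, `O=C=O`. C9, C2, C8 and C3 stay joined as a chain of four carbons, the diene `[CH2:9]=[C:2](/[CH:8]=[CH:3]/C)OC`, with the methoxy group still on C2 and the methyl group still on C3.

Neither fragment can keep its valences through the cuts alone, so the remaining ring bonds must change order. C5 has lost C3, and O1-C5 rises to a double bond. C3 has lost C5, and C3-C8 rises to a double bond. C9 has lost O1, and C2-C9 rises to a double bond. C2 cannot hold two double bonds beside its methoxy group, so C8-C2 drops to a single bond. Every bond of the drawn six-membered ring therefore changes. C3 stops being a stereocentre, and the diene is drawn with the methyl group on C3 trans to C2 across the double bond at C3.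

What remains is the height of the barrier to all this.

Each number in a solvent rests on single points at the gas-phase geometries, in electronic energy at B3LYP-D3(BJ)/def2-SVP, and is set against the gas phase; the barrier is counted from the minimum at the reactant end of the path; up to 0.5 kcal/mol counts as about the same.

For this step the calculation finds a barrier of 38.4 kcal/mol in the gas phase.

Acetonitrile lowers the barrier by 2.4 kcal/mol in the conductor-like model and lowers it by 1.8 kcal/mol in SMD.

Toluene lowers the barrier by 1.2 kcal/mol in the conductor-like model and lowers it by 0.7 kcal/mol in SMD.

Acetonitrile leaves the barrier 1.2 kcal/mol below where toluene leaves it, both in the conductor-like model.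

The charges are IAO charges.

The labelled atoms are the six ring atoms of the reactant as drawn, O1, C2, C3, C5, C8 and C9, and at them C3-C5 and C9-O1 break, C3-C8, C2-C9 and O1-C5 each rise to a double bond, and C8-C2 drops to a single bond.

The labelled atoms bear about as much charge, whatever its sign, at the transition state as at the reactant end of the path.

In every 100 steps computed alike whose labelled atoms bear about as much charge, signs aside, at the transition state, acetonitrile in the conductor-like model lowers the barrier in 51, raises it in 16 and leaves it about the same in 33: this step belongs to the 51 with the lower barrier; in SMD acetonitrile lowers this step's barrier.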